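The bond to be made and the bond to be broken can be read from the drawing: `c1cncc([C@@H:5]([CH:7]=[CH2:4])[S:2][C:8]#[N:9])c1>>c1cncc(/[CH:5]=[CH:7]/[CH2:4][N:9]=[C:8]=[S:2])c1`. N9-C4 forms between the nitrogen end of the cyano group and the terminal methylene carbon of the vinyl group, and in the same step S2-C5 breaks, detaching sulfur from the stereogenic carbon. The reactant is a secondary allylic thiocyanate. C5 bears one hydrogen, the vinyl group made up of C7 and C4, sulfur S2, and a pyridine ring joined through its carbon meta to the ring nitrogen. S2 carries the cyano group of C8 and N9. C7 and C4 bear only hydrogens beyond their bonds to the chain. The six atoms S2, C8, N9, C4, C7 and C5 make up the ring of the transition state. In that ring, C7-C4 drops to a single bond and C5-C7 rises to a double bond, while N9-C8 drops to a double bond and C8-S2 rises to a double bond. The product is an isothiocyanate whose C4 now bears nitrogen, and whose C5, no longer stereogenic, bears the pyridine ring across a trans double bond.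

This reaction's class has a card (the numbers of one class's reactions, counted together), which rests on 35 reactions of our own computing; each is, as drawn, a [3,3]-sigmatropic rearrangement of an allylic cyanate or thiocyanate to an isocyanate or isothiocyanate; they all start from an allyl thiocyanate; where a reaction has more than one path, the card counts the one that forms the new stereogenic double bond in the (E) form. All energies here are electronic, at ωB97M-V/def2-TZVP//B3LYP-D3(BJ)/def2-SVP in the gas phase, and a barrier is measured from the minimum at the reactant end of the path. The card's barriers have a median of 22.8 kcal/mol; eight of ten lie between 22.5 kcal/mol and 25.4 kcal/mol. The card's test on itself: each member is left out in turn and given the median of the others; the mean absolute error is 1.0 kcal/mol, and 74% of the estimates lie within two kcal/mol. For this reaction, left out of the count, the card says 22.8 kcal/mol. Computed, this reaction's barrier comes to 22.5 kcal/mol. Among the card's barriers this one lies at the lower edge of the span that holds eight of ten, within 0.1 kcal/mol of that end. The estimate missed by 0.3 kcal/mol, too high; that is smaller than the card's mean error of 1.0 kcal/mol. At the saddle point, N9-C4: between 2.16 Å and 2.25 Å in eight of ten of the card's reactions, 2.24 Å by the card's estimate, 2.24 Å in the calculation; S2-C5: between 2.60 Å and 2.69 Å in eight of ten of the card's reactions, 2.65 Å by the card's estimate, 2.66 Å in the calculation.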